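Faced with `c1csc([C:2]#[CH:7])c1.Cl[B:5](Cl)[Cl:1]>>Cl[B:5](Cl)/[C:2](c1cccs1)=[CH:7]\[Cl:1]`, the forecaster pictured an electron-poor boron reaching for C2 while Cl1 would migrate to C7. As drawn, from left to right, this step is a haloboration of an alkyne, boron and the halogen adding to one side over four centres. Partner A is `[CH:7]#[C:2]c1cccs1`, which bears C2 and C7, and partner B is `Cl[B:5](Cl)[Cl:1]`, which bears Cl1 and B5.

Before anything else, what can be read from the drawing alone? C2 carries the thienyl ring and C7 carries the hydrogen. Two bonds form, C2-B5 and C7-Cl1, and one breaks, B5-Cl1. The triple bond between C2 and C7 ends as a double bond in the product, and two chlorines stay on boron.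

How high should the climb be, then? The forecaster reasoned that the thienyl ring would make the triple bond a better nucleophile toward boron. It argued that the ring would also spread out any positive charge on the alkyne carbons, which is probably mistaken here: boron bonding to C2 leaves that charge mainly on C7, where the ring is poorly placed to delocalise it. Boron was thought to stay a strong electrophile with its two remaining chlorines. Cl1 was thought to be a reasonable leaving group on boron and a reasonable nucleophile toward C7. The forecaster reasoned that the empty orbital on boron would limit charge separation. It concluded that these features would fix a definite figure for the barrier.

And the geometry at the top of the climb? The forecaster pictured C2-B5 as longer than the final bond but within bonding reach. It expected B5-Cl1 to be stretched appreciably from its normal value. The forecaster reasoned that bond making and bond rupture would be partial and comparable in degree, so the transition state should sit centrally on the path.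

All of this has to be tested, one item at a time. Does a single saddle point connect the two sides? The calculation locates one with a single imaginary frequency of 236i cm-1. The path has a single stage.

How long is the new contact to boron there? The yardstick is C2-B5 measuring 1.57 Å at the product end of the path, and the optimised saddle point has C2-B5 measuring 1.74 Å at the transition state. The forecast of 1.95 Å for C2-B5 came out 0.21 Å too long.

The bond that breaks needs the same check. The starting point is B5-Cl1 measuring 1.75 Å at the reactant end of the path, and the computed saddle point has B5-Cl1 measuring 1.92 Å at the transition state. The forecast of 2.15 Å for B5-Cl1 came out 0.23 Å too long.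

What about the third bond, the one that reaches the terminal carbon? The saddle point holds C7-Cl1 measuring 2.43 Å, and the path closes with C7-Cl1 measuring 1.74 Å at the product end of the path.

Lengths alone leave open how far each bond has come, so a second measure is needed. By bond order is meant the Wiberg bond order in the IAO basis, by charge the IAO charge, at B3LYP-D3(BJ)/def2-SVP. The saddle point carries a bond order of 0.61 for C2-B5 at the transition state, a bond order of 0.82 for B5-Cl1 and a bond order of 0.25 for C7-Cl1. C2-B5 stands at 64% of its change in bond order. B5-Cl1 stands at 33% of its change in bond order. C7-Cl1 stands at 24% of its change in bond order. Against the guess that they would be comparable in degree, the making of C2-B5 runs ahead of the rupture of B5-Cl1. On average the three forming and breaking bonds stand at 40% of their change in bond order. The blind forecast that the transition state would be central holds: the saddle point is central.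

Is there a sequence along the path? Along the path C2-B5 changes before C7-Cl1. Along the path C7-Cl1 and B5-Cl1 change together.

That leaves the energy, and a sceptic wants its terms defined before any figure is accepted. Unless something else is named, an energy here is an enthalpy at ωB97M-V/def2-TZVP on geometries from B3LYP-D3(BJ)/def2-SVP in the gas phase, and a barrier is counted from the separated molecules. What is the balance between the two ends of the step? The calculation gives a reaction energy of -13.2 kcal/mol in enthalpy between the separate, relaxed molecules of the two sides at ωB97M-V/def2-TZVP//B3LYP-D3(BJ)/def2-SVP in the gas phase.

Which pair of frontier orbitals lies closer? The gap from the HOMO of partner B to the LUMO of partner A at B3LYP-D3(BJ)/def2-SVP, 7.3 eV, is larger than the gap from the HOMO of partner A to the LUMO of partner B at B3LYP-D3(BJ)/def2-SVP, 4.8 eV.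

What does it cost to bring the two molecules into their saddle-point shapes, and what comes back? The electronic distortion energy of partner B at B3LYP-D3(BJ)/def2-SVP in the gas phase, 28.5 kcal/mol, is larger than that of partner A, 15.0 kcal/mol. The 15.0 kcal/mol of electronic energy to distort partner A, the 28.5 kcal/mol of electronic energy to distort partner B and the electronic interaction energy of -28.2 kcal/mol between them add up to the barrier of 15.3 kcal/mol in electronic energy above the separated molecules at B3LYP-D3(BJ)/def2-SVP in the gas phase.

How firmly does the height of the barrier stand when the method is varied? The barrier in enthalpy above the separated molecules in the gas phase, always with the saddle point and the minima on both sides as optimised at B3LYP-D3(BJ)/def2-SVP, comes to 15.3 kcal/mol at B3LYP-D3(BJ)/def2-SVP, 23.5 kcal/mol at B3LYP/6-31G(d), 19.3 kcal/mol at B3LYP-D3(BJ)/def2-TZVP, 21.7 kcal/mol at ωB97X-D/def2-TZVP and 19.0 kcal/mol at ωB97M-V/def2-TZVP. The blind forecast of 19.0 kcal/mol for the barrier in enthalpy above the separated molecules at ωB97M-V/def2-TZVP//B3LYP-D3(BJ)/def2-SVP in the gas phase came out exactly right, which counts as a hit.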